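Let us put on the board what the forecaster could see: the drawn structures, the list of bonds that change, and the question. It could see no length, no energy and no bond order from any calculation.

The reactant is `C/[N:5]=[CH:6]\[O:4][CH:2]=[O:8]`. C6 is double-bonded to N5, which bears the methyl group. C6 also holds H6 and the oxygen O4. O4 is linked to C2, and C2 carries the carbonyl oxygen O8. The products are `C[N+:5]#[C-:6]` and `[OH:8][CH:2]=[O:4]`. Three bonds are made or cut as drawn: O8-H6 forms, C6-H6 breaks, C6-O4 breaks. The reacting atoms C6, H6, O8, C2 and O4 close a ring of five atoms at the transition state.

Now the reasoning from the structures alone. The forecaster pictured a single transition state that would carry out all three changes. The forecaster reasoned that the formate part should leave readily, since the hydrogen it collects would land on a carbonyl oxygen. Against that, the forecaster held that the isocyanide would be a costly product. It thought the carbon-bound hydrogen would be of low acidity, so that its transfer would have to be paid for by the carbon-oxygen cleavage. From this balance it guessed a barrier above that of a simple proton transfer and below that of a bare homolysis. The forecaster expected the hydrogen to be roughly shared between its two partners, and from that it expected a transition state lying midway. C6-H6 was expected to be clearly stretched, and O8-H6 was expected to stand somewhat beyond a normal hydroxyl length.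

We turn to the calculation, geometry to begin with. For reference it gives C6-H6 measuring 1.09 Å at the reactant end of the path and C6-O4 measuring 1.40 Å. At the saddle point we find O8-H6 at 1.43 Å and C6-H6 at 1.21 Å and C6-O4 at 2.08 Å at the transition state. To ask how far each bond has come we need a convention: the charges are IAO charges and the bond orders are of Wiberg's kind, in the IAO basis, at B3LYP-D3(BJ)/def2-SVP. On that scale, C6-O4 has covered 69% of the way to its product bond order at the transition state, while O8-H6 has covered 32% of the way to its product bond order and C6-H6 has covered 31% of the way to its product bond order. As for the sequence, along the path C6-O4 changes before O8-H6, and along the path O8-H6 and C6-H6 change together. The oxygens are worth a look as well: the calculation puts -0.51 e on O4 at the transition state and -0.52 e on O8.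

Then the height. A word on conventions: the level is ωB97M-V/def2-TZVP//B3LYP-D3(BJ)/def2-SVP in the gas phase and the energies are given in electronic energy, unless something else is named; a barrier is counted from the minimum at the reactant end of the path. The calculation gives a 34.4 kcal/mol barrier in electronic energy above the minimum at the reactant end of the path at ωB97M-V/def2-TZVP//B3LYP-D3(BJ)/def2-SVP in the gas phase. For the whole step it gives a reaction energy of 7.0 kcal/mol in electronic energy between the minima at the two ends of the path at ωB97M-V/def2-TZVP//B3LYP-D3(BJ)/def2-SVP in the gas phase.

Now we go through the guesses one at a time. On the height: the blind forecast of 36.0 kcal/mol for the barrier in electronic energy above the minimum at the reactant end of the path at ωB97M-V/def2-TZVP//B3LYP-D3(BJ)/def2-SVP in the gas phase came out 1.6 kcal/mol too high, which counts as a hit. On where the saddle point lies: the blind forecast that the transition state would be central holds: this is a central transition state. On the new bond to hydrogen: the blind forecast of 1.22 Å for O8-H6 at the transition state came out 0.21 Å too short. On the old one: the forecast of 1.38 Å for C6-H6 came out 0.17 Å too long.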